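How does this ring close, and how high is its barrier from one calculation to the next?

Take the ring of atoms in which the bonds change: for `[CH:6]#[N+:8][NH-:4].C/[CH:9]=[CH:5]\C#N>>C[C@H:9]1[CH:6]=[N:8][NH:4][C@H:5]1C#N`, the transition state has C6, N8, N4, C5 and C9 in a ring of five reacting atoms. Three of those atoms come from `[CH:6]#[N+:8][NH-:4]`, a short chain in which C6 carries one hydrogen and a triple bond to N8, and N8 carries a single bond to N4. N8 bears the formal positive charge, and N4, with its one hydrogen, bears the formal negative charge. The other two come from `C/[CH:9]=[CH:5]\C#N`, where C9 and C5 are the two ends of the carbon-carbon double bond. C9 carries the methyl group and C5 the cyano group, and as drawn these two groups stand on the same side of that double bond.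

Now read across the arrow to `C[C@H:9]1[CH:6]=[N:8][NH:4][C@H:5]1C#N` and ask what each atom has to do. C6 is joined to C9 there, and N4 is joined to C5, so the two ends of the chain each meet one end of the double bond. The pairing is fixed by the drawing: the carbon end of the chain goes to the carbon with the methyl group, and the nitrogen end goes to the carbon with the cyano group. C6-C9 and N4-C5 are the two new bonds, so the chain closes into a ring. C6-N8 drops to a double bond, and C9-C5 drops to a single bond. The formal charges on N8 and N4 are gone from the product as drawn, and C9 and C5 each stand there as stereocentres with one hydrogen. The methyl and cyano groups are drawn unchanged on both sides of the arrow.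

Energies are electronic, at B3LYP-D3(BJ)/def2-SVP; the barrier is counted from the complex of the two partners; each number in a solvent rests on single points at the gas-phase geometries and is set against the gas phase; 0.5 kcal/mol or less counts as about the same. For the closing of C6-C9 and N4-C5, the calculation finds a barrier of 10.6 kcal/mol in the gas phase. For acetonitrile, the conductor-like model lowers the barrier by 1.9 kcal/mol; SMD lowers it by 2.0 kcal/mol. For toluene, the conductor-like model lowers the barrier by 1.0 kcal/mol; SMD lowers it by 0.7 kcal/mol. Of the two solvents in the conductor-like model, acetonitrile gives the lower barrier, by 0.9 kcal/mol. Charges are IAO charges. The labelled atoms are C6, N8 and N4 of the chain and C9 and C5 of the carbon-carbon double bond as drawn; at them C6-C9 and N4-C5 form, C6-N8 drops to a double bond and C9-C5 drops to a single bond. At the transition state the labelled atoms bear 0.23 e less charge, signs aside, than at the reactant end of the path. Take 100 steps computed alike whose labelled atoms bear over 0.10 e less charge, signs aside, at the transition state: acetonitrile in the conductor-like model lowers the barrier in 31 of them, leaves it about the same in 36 and raises it in 33; this step is among the 31 with the lower barrier; in SMD acetonitrile lowers this step's barrier.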